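Start with the left side of `C[C@:5]1(c2cc(F)cc(F)c2)[CH:9]=[CH:6][CH2:2][S:8]1(=O)=O>>C/[C:5](c1cc(F)cc(F)c1)=[CH:9]/[CH:6]=[CH2:2].O=[S:8]=O`. The ring has five atoms: S8, C5, C9, C6 and C2. S8 carries two oxygens besides its two ring bonds. One of its carbon neighbours, C5, bears a methyl group and a difluorophenyl ring, and the other, C2, is a plain methylene. Between them, C9 and C6 each carry one hydrogen and share the double bond of the ring. The two carbons that hold the sulfur are unlike each other: one has no hydrogen, the other has two.

Which bonds must change on the way to the right side? C5-S8 and C2-S8 break, and the sulfur leaves with its two oxygens. In the open chain, C5-C9 rises to a double bond, C6-C2 rises to a double bond and C9-C6 drops to a single bond. The methyl group and the difluorophenyl ring stay on C5. The step drawn here, read from left to right, is a cheletropic loss of sulfur dioxide from a 3-sulfolene to a diene.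

How high is the barrier to this change? The saddle point and the minima on both sides were optimised at B3LYP-D3(BJ)/def2-SVP, and every other level here is a single point on those geometries. The level is B3LYP-D3(BJ)/def2-SVP in the gas phase and the energies are given in electronic energy, unless something else is named; a barrier is counted from the reactant at its lowest located minimum. For the loss of both carbon-sulfur bonds, the calculation finds a barrier of 18.4 kcal/mol in electronic energy above the reactant at its lowest located minimum at B3LYP-D3(BJ)/def2-SVP in the gas phase.

What do the other levels make of this same saddle point? One single point gives a barrier of 28.8 kcal/mol in electronic energy above the reactant at its lowest located minimum at M06-2X/6-31G(d)//B3LYP-D3(BJ)/def2-SVP in the gas phase. Next comes a barrier of 27.1 kcal/mol in electronic energy above the reactant at its lowest located minimum at M06-2X/6-311+G(d,p)//B3LYP-D3(BJ)/def2-SVP in the gas phase. A third single point yields a barrier of 27.3 kcal/mol in electronic energy above the reactant at its lowest located minimum at ωB97X-D/def2-SVP//B3LYP-D3(BJ)/def2-SVP in the gas phase.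

Now the two ends of the step: what separates the ring from the diene and the sulfur dioxide once they stand apart? At the level of the geometries, the step has a reaction energy of 6.4 kcal/mol in electronic energy between the separate, relaxed molecules of the two sides at B3LYP-D3(BJ)/def2-SVP in the gas phase. The first single point gives a reaction energy of 12.6 kcal/mol in electronic energy between the separate, relaxed molecules of the two sides at M06-2X/6-31G(d)//B3LYP-D3(BJ)/def2-SVP in the gas phase. Next comes a reaction energy of 11.1 kcal/mol in electronic energy between the separate, relaxed molecules of the two sides at M06-2X/6-311+G(d,p)//B3LYP-D3(BJ)/def2-SVP in the gas phase. The third single point yields a reaction energy of 9.6 kcal/mol in electronic energy between the separate, relaxed molecules of the two sides at ωB97X-D/def2-SVP//B3LYP-D3(BJ)/def2-SVP in the gas phase.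

What does each shift in the barrier come to, level by level? Taking the single points in the same order, set against B3LYP-D3(BJ)/def2-SVP, M06-2X/6-31G(d)//B3LYP-D3(BJ)/def2-SVP raises the barrier, counted from the reactant at its lowest located minimum, by 10.4 kcal/mol, both in electronic energy in the gas phase. For the next one, set against B3LYP-D3(BJ)/def2-SVP, M06-2X/6-311+G(d,p)//B3LYP-D3(BJ)/def2-SVP raises the barrier, counted from the reactant at its lowest located minimum, by 8.7 kcal/mol, both in electronic energy in the gas phase. And for the third, set against B3LYP-D3(BJ)/def2-SVP, ωB97X-D/def2-SVP//B3LYP-D3(BJ)/def2-SVP raises the barrier, counted from the reactant at its lowest located minimum, by 8.9 kcal/mol, both in electronic energy in the gas phase.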